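`COC(=O)[C:2]1=[CH:1][C@@H:4]2[C:9](=O)[O:3][C@H:7]1[C:6](C(F)F)=[CH:8]2`

Let us begin with the drawing on the board. The ester group sits on C2, and C2 carries a double bond to C1. The difluoromethyl group sits on C6, and C6 carries a double bond to C8. C7 stands between C2 and C6 and bears O3, while C4 stands between C1 and C8 and bears the carbonyl carbon C9. O3 is joined to C9, so these two atoms form a bridge across the six-membered carbocycle.

We write the step out: `COC(=O)[C:2]1=[CH:1][C@@H:4]2[C:9](=O)[O:3][C@H:7]1[C:6](C(F)F)=[CH:8]2>>COC(=O)[c:2]1[cH:1][cH:4][cH:8][c:6](C(F)F)[cH:7]1.O=[C:9]=[O:3]`. Two bonds break, C4-C9 and C7-O3.

As drawn, from left to right, this step is a retro-Diels-Alder loss of carbon dioxide from the bicyclic adduct of a 2-pyrone and an alkyne.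

From these structures one would expect both bonds to break in a single pericyclic event. The forecaster reasoned that the carbocycle would become a benzene ring and that carbon dioxide would gain its second carbonyl bond. It reasoned that these gains should more than pay for the two lost single bonds, so the step should be strongly downhill. The forecaster pictured a cyclic transition state in which the weaker C7-O3 should stretch first. The forecaster judged that the ester and difluoromethyl groups should change the barrier only slightly.

We settle our bookkeeping now: barriers are counted from the reactant at its lowest located minimum; unless something else is named they are given in electronic energy, in the gas phase, at ωB97M-V/def2-TZVP//B3LYP-D3(BJ)/def2-SVP.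

For the saddle point, the calculation finds a barrier in electronic energy above the reactant at its lowest located minimum at ωB97M-V/def2-TZVP//B3LYP-D3(BJ)/def2-SVP in the gas phase that comes to 19.4 kcal/mol. On the height of that saddle point, the blind forecast of 27.0 kcal/mol for the barrier in electronic energy above the reactant at its lowest located minimum at ωB97M-V/def2-TZVP//B3LYP-D3(BJ)/def2-SVP in the gas phase lies 7.6 kcal/mol over the calculated value.

Now we walk through the kinds of energy. Zero-point energy is the energy of vibration that a molecule keeps even in its lowest vibrational state. Adding that term, we write a barrier in electronic energy with zero-point energy above the reactant at its lowest located minimum at ωB97M-V/def2-TZVP//B3LYP-D3(BJ)/def2-SVP in the gas phase that comes to 17.6 kcal/mol. Next on the board goes a barrier in enthalpy above the reactant at its lowest located minimum at ωB97M-V/def2-TZVP//B3LYP-D3(BJ)/def2-SVP in the gas phase that comes to 17.7 kcal/mol. Then we reach a barrier in free energy (harmonic, 1 atm) above the reactant at its lowest located minimum at ωB97M-V/def2-TZVP//B3LYP-D3(BJ)/def2-SVP in the gas phase that comes to 17.4 kcal/mol. Treating the low modes, we have a barrier in free energy (low modes after Grimme, 1 atm) above the reactant at its lowest located minimum at ωB97M-V/def2-TZVP//B3LYP-D3(BJ)/def2-SVP in the gas phase that comes to 17.4 kcal/mol. For the other standard state, we note a barrier in free energy (harmonic, 1 M) above the reactant at its lowest located minimum at ωB97M-V/def2-TZVP//B3LYP-D3(BJ)/def2-SVP in the gas phase that comes to 17.4 kcal/mol, and beside it a barrier in free energy (low modes after Grimme, 1 M) above the reactant at its lowest located minimum at ωB97M-V/def2-TZVP//B3LYP-D3(BJ)/def2-SVP in the gas phase that comes to 17.4 kcal/mol.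

Now we leave the structures alone and vary the functional and basis set. Keeping the structures of the saddle point and of the minima on both sides as B3LYP-D3(BJ)/def2-SVP gave them, the barrier in electronic energy above the reactant at its lowest located minimum in the gas phase is 14.8 kcal/mol at B3LYP-D3(BJ)/def2-SVP, 19.8 kcal/mol at M06-2X/def2-TZVP, 17.1 kcal/mol at PBE0-D3(BJ)/def2-TZVP, 19.9 kcal/mol at ωB97X-D/def2-SVP and 19.4 kcal/mol at ωB97M-V/def2-TZVP. Taking the shifts one at a time, set against B3LYP-D3(BJ)/def2-SVP, M06-2X/def2-TZVP//B3LYP-D3(BJ)/def2-SVP raises the barrier, counted from the reactant at its lowest located minimum, by 5.0 kcal/mol, both in electronic energy in the gas phase. Likewise, set against B3LYP-D3(BJ)/def2-SVP, PBE0-D3(BJ)/def2-TZVP//B3LYP-D3(BJ)/def2-SVP raises the barrier, counted from the reactant at its lowest located minimum, by 2.3 kcal/mol, both in electronic energy in the gas phase. And for the third, set against B3LYP-D3(BJ)/def2-SVP, ωB97X-D/def2-SVP//B3LYP-D3(BJ)/def2-SVP raises the barrier, counted from the reactant at its lowest located minimum, by 5.1 kcal/mol, both in electronic energy in the gas phase.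

Continuum solvent comes last on the board: going from the gas phase to a conductor-like polarizable continuum model of acetonitrile at B3LYP-D3(BJ)/def2-SVP, in electronic energy, moves the barrier, counted from the reactant at its lowest located minimum, by 0.0 kcal/mol, which counts as about the same, and going from the gas phase to the SMD (solvation model based on density) continuum model of acetonitrile at B3LYP-D3(BJ)/def2-SVP, in electronic energy, moves the barrier, counted from the reactant at its lowest located minimum, by 0.1 kcal/mol, which counts as about the same. Then going from the gas phase to a conductor-like polarizable continuum model of toluene at B3LYP-D3(BJ)/def2-SVP, in electronic energy, moves the barrier, counted from the reactant at its lowest located minimum, by 0.0 kcal/mol, which counts as about the same, and going from the gas phase to the SMD (solvation model based on density) continuum model of toluene at B3LYP-D3(BJ)/def2-SVP, in electronic energy, moves the barrier, counted from the reactant at its lowest located minimum, by 0.0 kcal/mol, which counts as about the same.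

Where does the step lead? The path closes with a reaction energy of -47.4 kcal/mol in electronic energy between the minima at the two ends of the path at ωB97M-V/def2-TZVP//B3LYP-D3(BJ)/def2-SVP in the gas phase. We also have a reaction energy of -52.8 kcal/mol in electronic energy between the minima at the two ends of the path at B3LYP-D3(BJ)/def2-SVP in the gas phase. The two sides give a reaction energy of -44.0 kcal/mol in electronic energy between the separate, relaxed molecules of the two sides at ωB97M-V/def2-TZVP//B3LYP-D3(BJ)/def2-SVP in the gas phase. The blind forecast of -45.0 kcal/mol for the reaction energy in electronic energy between the separate, relaxed molecules of the two sides at ωB97M-V/def2-TZVP//B3LYP-D3(BJ)/def2-SVP in the gas phase lies 1.0 kcal/mol under the calculated value and counts as a hit.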